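`C[C:2]([CH3:7])=[CH:8][CH-:1][N+:5]#[C:4]c1ccc(C#N)cc1`

On the left of the drawing, C2 carries two methyl groups, one of them being C7 with its three hydrogens, H7 among them, and C2 is double-bonded to C8. At the other end of the chain, C4 carries a para-cyanophenyl group, has no hydrogen on it, and sits at the end of a carbon-nitrogen triple bond. The step as drawn: `C[C:2]([CH3:7])=[CH:8][CH-:1][N+:5]#[C:4]c1ccc(C#N)cc1>>C[C:2](=[CH2:7])/[CH:8]=[CH:1]\[N:5]=[CH:4]\c1ccc(C#N)cc1`. As drawn, from left to right, this step is a [1,6] shift of hydrogen from a methyl group, cis to the dipole on the far carbon of the vinyl group, to the nitrile carbon of a C-vinyl nitrile ylide, giving a 2-azatriene.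

The reactant is an open chain, and its reacting atoms run C7, C2, C8, C1, N5, C4, six atoms in a row. C8 and C1 carry one hydrogen each. C1 holds the formal negative charge and N5 the formal positive charge. The product is an open chain as well, with no formal charges. H7 passes from C7 to C4: the H7-C7 bond breaks and the H7-C4 bond forms. C7 is left with two hydrogens, a methylene end, and C7-C2 rises to a double bond. C2-C8 drops to a single bond, and C8-C1 rises to a double bond. The carbon-nitrogen triple bond of the reactant is drawn as a double bond in the product. C4 now carries the former H7, the para-cyanophenyl group and that double bond to nitrogen. As drawn, C2 and N5 stand cis across C8-C1 in the product.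

A solvent model enters by single points alone, on the geometries optimised in the gas phase; the level is B3LYP-D3(BJ)/def2-SVP throughout, and the kind of energy is electronic; the zero of every barrier is the reactant at its lowest located minimum. This step's barrier is 12.5 kcal/mol in the gas phase and 13.9 kcal/mol in a conductor-like polarizable continuum model of acetonitrile, a shift of +1.4 kcal/mol with the change of medium. In the class as counted, 166 steps, a median shift of +1.2 kcal/mol is found, and a span of +0.8 kcal/mol to +1.5 kcal/mol for eight of ten; this step is one of the counted; it lies within that span. Turning to a further step of this class, the barrier in the gas phase plus 1.2 kcal/mol serves as the estimate of the one in the conductor-like model of acetonitrile, in most cases within 0.4 kcal/mol, the farthest that the span runs from its median; the margin tells how well the one medium's barrier can stand in for the other's, nothing on the continuum model's accuracy. Worked through for this step, 12.5 kcal/mol plus 1.2 kcal/mol equals 13.7 kcal/mol; the calculation in the conductor-like model of acetonitrile gives 13.9 kcal/mol; the two lie 0.2 kcal/mol apart, inside the margin; without the 1.2 kcal/mol of the rule the gap is 1.4 kcal/mol.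

How often such an estimate holds was counted on some computed cases of the class; for further cases it may hold less often.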